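Take a look at the step as drawn: `C[Se@@:4](=[O:1])[C:9]1([CH3:5])CCCC1>>C[Se:4][OH:1].C1CC[C:9](=[CH2:5])C1`. As drawn, from left to right, this step is a selenoxide syn elimination.

Which bonds have to be made and which have to be broken? H5-O1 has to form, while H5-C5 and C9-Se4 have to break. That makes one new bond and two lost ones, and C5-C9 rises to a double bond while Se4-O1 drops to a single bond in the same step.

What do you have on the left? One neutral molecule, `C[Se@@:4](=[O:1])[C:9]1([CH3:5])CCCC1`. Se4 carries three groups: a methyl group, the oxygen O1, drawn with a double bond to selenium, and the ring carbon C9. The stereo mark on Se4 tells you that selenium is drawn as a stereocentre. Now look at C9. It belongs to a saturated ring of five carbons, and it bears Se4, the methyl carbon C5 and two ring neighbours, with no hydrogen of its own. C5 bears three hydrogens, and H5 is one of them. Those two ring neighbours of C9 carry hydrogens as well, but the step as drawn takes none of them. Where does H5 go? To O1, the oxygen on the same selenium that parts from C9.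

And on the right? Two neutral molecules. In `C[Se:4][OH:1]`, Se4 now bears just its methyl group and O1, O1 bears the former H5, and the stereo mark is gone. In `[CH2:5]=[C:9]1CCCC1`, the ring of five carbons remains, and C9 now carries a double bond to C5, a methylene end outside the ring.

Geometries from B3LYP-D3(BJ)/def2-SVP; on them electronic energies in the gas phase, barriers from the reactant at its lowest located minimum. +8.4 kcal/mol: by so much this step's barrier moves from B3LYP-D3(BJ)/def2-SVP, 17.1 kcal/mol, to ωB97M-V/def2-TZVP, 25.5 kcal/mol. Among the 57 steps of its class computed alike the median move is +7.7 kcal/mol; between +6.2 kcal/mol and +8.8 kcal/mol lie eight of ten: this step lies inside that span. The barrier at B3LYP-D3(BJ)/def2-SVP with the class's median added came within 1.5 kcal/mol of the barrier at ωB97M-V/def2-TZVP in eight of ten or more of these steps: allow for as much on a next step of the class. This step's own sum, 24.8 kcal/mol, misses its barrier at ωB97M-V/def2-TZVP by 0.7 kcal/mol: within the allowance; without the median added the miss is 8.4 kcal/mol; this step is itself among the 57 steps counted.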